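The first reaction as drawn is `O[c:14]1[nH][cH:15][c:5]([CH3:12])[n:9]1>>O[C+:14]1N[CH-:15][C:5](=[CH2:12])[NH:9]1`, and the second reaction as drawn is `C/[C-:7]=[NH+:1]/[C:8](C)=O.[CH4:11]>>C[CH:8]=O.C[C:7](=[NH:1])[CH3:11]`. Which of the two has the higher barrier, the hydrogen shift inside the methyl-bearing ring molecule or the splitting of methane across the acetyl-bearing chain molecule, and is the answer in electronic energy still the answer in free energy?

I take nothing from the arrows alone and go through the atoms one by one.

Start with the first reaction. Its one reactant, `O[c:14]1[nH][cH:15][c:5]([CH3:12])[n:9]1`, is a ring of five atoms: C14, an unlabelled nitrogen with its own hydrogen, C15, C5 and N9, which closes back to C14. C14 bears a hydroxyl group. C15 bears a hydrogen. C5 bears a methyl group whose carbon is C12, and H12 is one of the hydrogens on C12. N9 has no hydrogen in the reactant. Now check what moves. C12-H12 breaks and N9-H12 forms: one bond broken, one bond made, and the hydrogen has gone from the methyl carbon to the ring nitrogen joined to C5. The rest is a change of bond pattern. C12-C5 rises to a double bond, which stands outside the ring. C5-C15 drops to a single bond, and C14-N9 drops to a single bond. The product `O[C+:14]1N[CH-:15][C:5](=[CH2:12])[NH:9]1` keeps the ring of five and the hydroxyl group. New in it are a methylene end on C5, a hydrogen on N9, a formal positive charge on C14 and a formal negative charge on C15. Neither charge is drawn in the reactant. One molecule goes in and one comes out.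

Now the second reaction, which has two reactants. `C/[C-:7]=[NH+:1]/[C:8](C)=O` is an open chain. C7 bears a methyl group and a formal negative charge and is doubly bonded to N1. N1 bears a hydrogen and a formal positive charge and is singly bonded to C8, the carbonyl carbon of an acetyl group. The other reactant is methane, `[CH4:11]`, with carbon C11 and hydrogen H11. Again, check what moves. C11-H11 breaks and N1-C8 breaks. C11-C7 forms and C8-H11 forms. That is two bonds broken and two made. Methane is split: its methyl part goes to C7 and its hydrogen goes to C8, while the chain is cut between nitrogen and the acetyl group. At the transition state the reacting atoms C11, H11, C8, N1 and C7 form a ring of five atoms. The products are acetaldehyde, `C[CH:8]=O`, in which the acetyl group is capped by H11, and an imine, `C[C:7](=[NH:1])[CH3:11]`, in which C7 bears two methyl groups and N1 keeps its hydrogen. The carbon-nitrogen double bond is drawn on both sides of the arrow. No formal charge is left in either product.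

Set the drawings side by side. In each, a hydrogen leaves a carbon that bears hydrogens. In the first reaction it ends on nitrogen, in the second on a carbonyl carbon. The first reaction keeps its skeleton whole and makes no carbon-carbon bond; the second cuts a chain and makes one. Formal charges appear in the first reaction and vanish in the second. The two differ in many things, and the drawings do not rank them.

Counted off the drawings, two molecules go into the second reaction, one into the first reaction; in both a hydrogen is among the atoms whose bonds form or break. The level is ωB97M-V/def2-TZVP on geometries from B3LYP-D3(BJ)/def2-SVP in the gas phase throughout; the first reaction's barriers are counted from the minimum at the reactant end of the path, the second's from the separated molecules. Zero-point and thermal terms come from a frequency calculation at B3LYP-D3(BJ)/def2-SVP, at 298.15 K. From electronic energy to free energy, the first reaction's barrier in kcal/mol reads 86.6 (electronic energy), 82.2 (zero-point energy added), 82.1 (enthalpy), 82.3 (free energy, harmonic, 1 atm), 82.3 (free energy, low modes after Grimme, 1 M). The second reaction's barrier in kcal/mol: electronic energy 84.4; with zero-point energy 81.8; enthalpy 81.5; free energy (harmonic, 1 atm) 89.7; free energy (low modes after Grimme, 1 M) 88.3. At 298.15 K a move of the standard state from 1 atm to 1 M takes 1.9 kcal/mol (RT ln 24.46) off a free-energy barrier where two molecules become one saddle point, as in the second reaction; where one species goes in, as in the first reaction, it changes nothing. Apart from the standard state, the last step moves the first reaction's barrier by 0.0 and the second's by +0.5 kcal/mol: the low modes' treatment after Grimme.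

With one structure at each saddle point, made from one molecule here and from two there, going from enthalpy to free energy (harmonic, 1 atm) moves the second reaction's barrier by +8.2 and the first reaction's by +0.2 kcal/mol: the second reaction's step is the higher by 8.0 kcal/mol. For the ring molecule, one molecule that is still one structure at its saddle point, the calculation finds that of the first reaction's step of +0.2 kcal/mol from enthalpy to free energy (harmonic, 1 atm), translation gives 0.0, rotation 0.0, the vibrations +0.2 kcal/mol. Methane and the chain molecule are two molecules joined into one structure at the saddle point, where C11-C7 forms and C8-H11 forms; here of the second reaction's step of +8.2 kcal/mol from enthalpy to free energy (harmonic, 1 atm), translation gives +10.0, rotation +2.6, the vibrations -4.4 kcal/mol. Side by side, of the two steps from enthalpy to free energy, the motion of whole molecules (translation and rotation) gives +12.6 in the second reaction and 0.0 kcal/mol in the first reaction: in the second reaction the vibrations give back a part of what the lost motion costs. Among pairs built the same way, the step from enthalpy to free energy is the higher for the reaction from two molecules, as in 100 of 100 pairs of this kind. Two molecules that move and turn freely become one structure at the saddle point; motions of whole molecules become vibrations, entropy is lost, and at 298.15 K that loss raises the free-energy barrier. Within each reaction taken alone, the largest single step in size is the step from electronic energy to electronic energy with zero-point energy in the first reaction, -4.4 kcal/mol, and the step from enthalpy to free energy (harmonic, 1 atm) in the second, +8.2 kcal/mol. Back to the hydrogen shift in the ring and the splitting of methane, in electronic energy the first reaction's barrier is the higher by 2.2 kcal/mol; in free energy (low modes after Grimme, 1 M) the second reaction's is, by 6.0 kcal/mol: the order has turned round.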